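The forecaster could see the structures of reactant and product, the bonds that change, the level and the medium of the calculation, and what was asked; it could see no number of the calculation, neither an energy nor a length nor a bond order. The reaction as drawn is `FC(F)(F)[C@@H:7]1[CH:2]=[CH:3][C@H:4]1c1ccccc1>>FC(F)(F)/[CH:7]=[CH:2]/[CH:3]=[CH:4]/c1ccccc1`.

On the left side, C7, C2, C3 and C4 make up a four-membered ring. C7 is bonded to C2 and C4, and C4 is bonded to C3 and C7. Each of these four ring carbons bears one hydrogen. C7 also carries the trifluoromethyl group, C4 carries the phenyl group, and C2 and C3 are joined by the double bond of the ring. On the right side the ring is gone. An open chain runs from the trifluoromethyl group through C7, C2, C3 and C4 to the phenyl group. Read from one side to the other, C7-C4 breaks, C7-C2 and C3-C4 each rise to a double bond, and C2-C3 drops to a single bond.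

As drawn, from left to right, this step is an electrocyclic ring opening of a cyclobutene.

From these structures the forecaster reasoned that opening the ring would supply a large driving force. The forecaster thought that the phenyl group on C4 could begin to conjugate with the forming C3-C4 double bond. That conjugation should stabilise the transition state somewhat. The forecaster judged that the trifluoromethyl group on C7 would do little to assist the bond breaking electronically. Its effect on the barrier should be small. The forecaster reasoned from the opening of unsubstituted cyclobutene and expected the phenyl group to bring the barrier somewhat beneath that reference. The forecaster pictured a transition state with C7-C4 stretched moderately and the ring still partly intact. The forecaster reasoned that the path from the ring to the conjugated diene would be strongly exothermic. The transition state should therefore lie early on the path.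

How high is the climb from the ring to the saddle point? Unless something else is named, barriers are counted from the reactant at its lowest located minimum and given in electronic energy, in the gas phase, at B3LYP-D3(BJ)/def2-TZVP//B3LYP-D3(BJ)/def2-SVP. For the height of that climb, one set of structures, the saddle point and the minima on both sides as optimised at B3LYP-D3(BJ)/def2-SVP, gives a barrier in electronic energy above the reactant at its lowest located minimum in the gas phase of 28.0 kcal/mol at B3LYP-D3(BJ)/def2-SVP, 33.4 kcal/mol at M06-2X/6-31G(d), 35.2 kcal/mol at ωB97X-D/def2-SVP, 32.7 kcal/mol at ωB97X-D/def2-TZVP and 25.3 kcal/mol at B3LYP-D3(BJ)/def2-TZVP. The blind forecast of 30.0 kcal/mol for the barrier in electronic energy above the reactant at its lowest located minimum at B3LYP-D3(BJ)/def2-TZVP//B3LYP-D3(BJ)/def2-SVP in the gas phase turned out 4.7 kcal/mol too high.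

For the step as a whole, the calculation gives a reaction energy of -18.3 kcal/mol at B3LYP-D3(BJ)/def2-TZVP//B3LYP-D3(BJ)/def2-SVP in the gas phase, in electronic energy, between the reactant and the product, each at its lowest located minimum. Next comes the surrounding medium. The barrier, counted from the reactant at its lowest located minimum, moves by 0.0 kcal/mol on the way from the gas phase into the SMD (solvation model based on density) continuum model of acetonitrile, at B3LYP-D3(BJ)/def2-SVP, in electronic energy: the two values count as about the same. The barrier, counted from the reactant at its lowest located minimum, moves by 0.1 kcal/mol on the way from the gas phase into the SMD (solvation model based on density) continuum model of toluene, at B3LYP-D3(BJ)/def2-SVP, in electronic energy: the two values count as about the same. Traced from the reactant to the product, the path runs in one stage.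

How far has the ring bond stretched at the saddle point? The optimised structures have C7-C4 at 1.58 Å at the reactant end of the path, and then C7-C4 at 2.16 Å at the transition state. The forecast of 2.12 Å for C7-C4 turned out 0.04 Å too short, which counts as a hit.

How far the bonds have come is a matter of bond orders, and the atoms at the two ends of the breaking bond can be followed by their charges. By bond order is meant the Wiberg bond order in the IAO basis, by charge the IAO charge, at B3LYP-D3(BJ)/def2-SVP. One end of that bond shows C7 with a charge of -0.15 e at the reactant end of the path, beside C7 with a charge of -0.20 e at the transition state. The other end shows C4 with a charge of -0.10 e at the reactant end of the path, beside C4 with a charge of -0.09 e at the transition state.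

For the bond that breaks, the calculation finds a C7-C4 bond order of 0.54, and C7-C4 has made 47% of its change in bond order. The two outer bonds of the chain show a C7-C2 bond order of 1.29 and a C3-C4 bond order of 1.26. The former double bond of the ring shows a C2-C3 bond order of 1.65. For the place of the saddle point along the path, the blind forecast that the transition state would be early does not hold: the transition state is central.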